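`COC[N+:8]([BH-:1](C)C)=[C:5](C)C>>COC[N:8]([B:1](C)C)[CH:5](C)C`

`CCC[N+:8]([BH-:1](C)C)=[C:5](C)C>>CCC[N:8]([B:1](C)C)[CH:5](C)C`

Taken from left to right as drawn, the one reaction is a hydride shift from boron to carbon in the Lewis adduct of a borane and an imine and so is the other.

The one change between the methoxymethyl member and the propyl member is the group on N8: a methoxymethyl group in the one, a propyl group in the other. Each group is a chain of three heavy atoms that begins with a methylene carbon and ends in a methyl carbon; the middle atom is an oxygen in the methoxymethyl group and a methylene carbon in the propyl group. The left-hand side of both members is an adduct with a formal positive charge on N8 and a formal negative charge on B1. There, N8 is double-bonded to C5, which bears two methyl groups, and B1 bears two methyl groups and H1. The right-hand side of both members is a neutral molecule in which B1 has three bonds, to N8 and two methyl carbons. H1-C5 forms, B1-H1 breaks, and C5-N8 drops to a single bond. On both sides the changed group stands directly on N8, an atom whose bonds change, and its middle atom stands further off, with one methylene carbon between it and N8.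

A difference of 1.0 kcal/mol or less is too close to call; above that, the lower reaction energy is the more negative or less positive one; a reaction energy is, for both members, the difference between the reactant and the product, each at its lowest located minimum, left-hand side subtracted from right-hand side; neither the kind of energy nor the medium changes: each number is an electronic reaction energy in the gas phase; the four numbers rest on the structures optimised at B3LYP-D3(BJ)/def2-SVP.

At B3LYP/def2-SVP the reaction energy of the methoxymethyl member is -31.7 kcal/mol and that of the propyl member -30.1 kcal/mol; the two differ by 1.6 kcal/mol, with the methoxymethyl member the lower.

At B3LYP-D3(BJ)/def2-SVP the methoxymethyl member shows a reaction energy of -31.7 kcal/mol, the propyl member one of -29.6 kcal/mol, so that the methoxymethyl member lies 2.1 kcal/mol lower.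

The propyl member's reaction energy less the methoxymethyl member's equals the energy of an exchange on paper, in which the propyl member's reaction runs forwards and the methoxymethyl member's backwards.

On going from B3LYP/def2-SVP to B3LYP-D3(BJ)/def2-SVP the reaction energy of the methoxymethyl member shifts by 0.0 kcal/mol, the one of the propyl member by +0.5 kcal/mol; that takes the difference from +1.6 kcal/mol to +2.1 kcal/mol: a change of 0.5 kcal/mol.

From 80 reactions of this class 115 pairs were formed and counted: the median sizes are 0.4 kcal/mol for the shift of a reaction energy and 0.3 kcal/mol for the change of a difference; in eight pairs out of ten the change stays at 0.6 kcal/mol or less; of 78 pairs with a lower member at B3LYP/def2-SVP, that member is still the lower at B3LYP-D3(BJ)/def2-SVP in 73, the other one in none, and the call is too close in 5; this pair was itself counted.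

If the pair is a new one of this class, carry the difference at B3LYP/def2-SVP over unchanged; eight times out of ten the difference at B3LYP-D3(BJ)/def2-SVP lies within 0.6 kcal/mol of that; in 73 of the 78 ranked pairs the lower member stays the same; for a single reaction energy the median shift is 0.4 kcal/mol, above the difference's 0.3 kcal/mol yet under two times that; what is measured is the change of level, not the error of either level.

This pair: a change of 0.5 kcal/mol in the difference, within the 0.6 kcal/mol that covers eight pairs in ten; the methoxymethyl member stays the lower member, at B3LYP/def2-SVP and at B3LYP-D3(BJ)/def2-SVP.

How often such an estimate holds was counted on some computed cases of the class; for further cases it may hold less often.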